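The bonds to make and to break stand in the drawing: `CC[N+:2](=[CH2:9])[O-:1].CCC/[CH:7]=[CH:6]\C>>CCC[C@@H:7]1[CH2:9][N:2](CC)[O:1][C@@H:6]1C`. C9-C7 forms and O1-C6 forms, and a five-membered ring closes through C7, C9, N2, O1 and C6. Nothing is cut as drawn, yet C9-N2 drops to a single bond and C7-C6 drops to a single bond. The methylene end C9 makes its new bond to C7, which bears the propyl chain, and O1 makes its new bond to C6, which bears the methyl group. The ethyl group stays on N2. The step drawn here, read from left to right, is a 1,3-dipolar cycloaddition of a nitrone to an alkene.

I am used to quoting one barrier from a paper, and here there are five levels to read. The saddle point and the minima on both sides were optimised at B3LYP-D3(BJ)/def2-SVP, and every other level here is a single point on those structures. At the saddle point the reacting atoms form a ring of five atoms, and the arrangement is exo. How high does the barrier stand at each level? How far apart do the numbers lie when only the single point changes? And what does the reaction energy read at each? Energies are given in electronic energy at B3LYP-D3(BJ)/def2-SVP in the gas phase and a barrier is counted from the separated molecules, unless something else is named.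

Take the shifts first. One single point keeps the same method name and changes only the basis set. In that case, with B3LYP-D3(BJ)/def2-SVP as the reference, B3LYP-D3(BJ)/6-31G(d)//B3LYP-D3(BJ)/def2-SVP moves the barrier, counted from the separated molecules, by no more than 0.2 kcal/mol, in electronic energy in the gas phase: the two values count as about the same. A pair of single points then uses another method with two basis sets. For the first of the pair, with B3LYP-D3(BJ)/def2-SVP as the reference, M06-2X/6-311+G(d,p)//B3LYP-D3(BJ)/def2-SVP gives a barrier, counted from the separated molecules, that is 3.8 kcal/mol higher, in electronic energy in the gas phase. For the second, with B3LYP-D3(BJ)/def2-SVP as the reference, M06-2X/6-31G(d)//B3LYP-D3(BJ)/def2-SVP gives a barrier, counted from the separated molecules, that is 1.6 kcal/mol higher, in electronic energy in the gas phase. The last single point uses a third method, and there with B3LYP-D3(BJ)/def2-SVP as the reference, ωB97X-D/6-311+G(d,p)//B3LYP-D3(BJ)/def2-SVP gives a barrier, counted from the separated molecules, that is 4.7 kcal/mol higher, in electronic energy in the gas phase.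

Now the barriers themselves, in the same order of levels. Level after level on the same structures (the saddle point and the minima on both sides, from B3LYP-D3(BJ)/def2-SVP), the barrier in electronic energy above the separated molecules in the gas phase reads 8.7 kcal/mol at B3LYP-D3(BJ)/def2-SVP, 8.5 kcal/mol at B3LYP-D3(BJ)/6-31G(d), 12.5 kcal/mol at M06-2X/6-311+G(d,p), 10.3 kcal/mol at M06-2X/6-31G(d) and 13.4 kcal/mol at ωB97X-D/6-311+G(d,p).

The reaction energies come last, again level by level. The step starts with a reaction energy that comes to -31.0 kcal/mol between the separate, relaxed molecules of the two sides, in electronic energy at B3LYP-D3(BJ)/def2-SVP in the gas phase. Next stands a reaction energy that comes to -32.7 kcal/mol between the separate, relaxed molecules of the two sides, in electronic energy at B3LYP-D3(BJ)/6-31G(d)//B3LYP-D3(BJ)/def2-SVP in the gas phase. Then comes a reaction energy that comes to -35.5 kcal/mol between the separate, relaxed molecules of the two sides, in electronic energy at M06-2X/6-311+G(d,p)//B3LYP-D3(BJ)/def2-SVP in the gas phase. The fourth entry is a reaction energy that comes to -41.4 kcal/mol between the separate, relaxed molecules of the two sides, in electronic energy at M06-2X/6-31G(d)//B3LYP-D3(BJ)/def2-SVP in the gas phase. The fifth is a reaction energy that comes to -33.2 kcal/mol between the separate, relaxed molecules of the two sides, in electronic energy at ωB97X-D/6-311+G(d,p)//B3LYP-D3(BJ)/def2-SVP in the gas phase.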